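We begin with the ring of reacting atoms at the saddle point of this step, `C1CC1[N+:6](=[CH2:4])[O-:5].C[C:7](C)=[CH:9]C(F)(F)F>>C[C:7]1(C)[CH2:4][N:6](C2CC2)[O:5][C@H:9]1C(F)(F)F`: five atoms, C4, N6, O5, C9 and C7, in which the bonds change. As drawn, from left to right, this step is a 1,3-dipolar cycloaddition of a nitrone to an alkene.

Let us read the partners off the board. In `C1CC1[N+:6](=[CH2:4])[O-:5]`, C4 is a methylene end doubly bonded to N6. That nitrogen carries the cyclopropyl group and the positive formal charge, and O5 on it carries the negative formal charge. In `C[C:7](C)=[CH:9]C(F)(F)F`, C7 and C9 share the double bond, with two methyl groups on C7 and the trifluoromethyl group on C9. Two bonds form: C4-C7 forms, and O5-C9 forms. C4-N6 drops to a single bond, and C7-C9 drops to a single bond. The saddle point is exo, with the trifluoromethyl group as the reference group.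

The saddle point and the minima on both sides were optimised at B3LYP-D3(BJ)/def2-SVP, and each other level we use is a single point on those geometries. How high is the barrier at the geometry's own level? What does each of the other levels do to it?

The setting, unless another is named: electronic energy, B3LYP-D3(BJ)/def2-SVP, the gas phase, with a barrier measured from the separated molecules. We take the levels in the order their names suggest, one basis set and then one functional. For the step to the other basis set, with B3LYP-D3(BJ)/def2-SVP as the reference, B3LYP-D3(BJ)/def2-TZVP//B3LYP-D3(BJ)/def2-SVP gives a barrier, counted from the separated molecules, that is 6.7 kcal/mol higher, in electronic energy in the gas phase. Now we change the name of the functional as well, and with B3LYP-D3(BJ)/def2-SVP as the reference, ωB97X-D/def2-TZVP//B3LYP-D3(BJ)/def2-SVP gives a barrier, counted from the separated molecules, that is 7.8 kcal/mol higher, in electronic energy in the gas phase.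

With the shifts on the board, we write the barriers themselves in the same order: one set of structures, the saddle point and the minima on both sides as optimised at B3LYP-D3(BJ)/def2-SVP, gives a barrier in electronic energy above the separated molecules in the gas phase of 9.0 kcal/mol at B3LYP-D3(BJ)/def2-SVP, 15.7 kcal/mol at B3LYP-D3(BJ)/def2-TZVP and 16.8 kcal/mol at ωB97X-D/def2-TZVP.

Now the two ends of the step, in that order again. The calculation assigns the cycloadduct and its two partners a reaction energy of -29.5 kcal/mol in electronic energy between the separate, relaxed molecules of the two sides at B3LYP-D3(BJ)/def2-SVP in the gas phase. Our second entry on the board is a reaction energy of -21.2 kcal/mol in electronic energy between the separate, relaxed molecules of the two sides at B3LYP-D3(BJ)/def2-TZVP//B3LYP-D3(BJ)/def2-SVP in the gas phase. Our third entry is a reaction energy of -29.1 kcal/mol in electronic energy between the separate, relaxed molecules of the two sides at ωB97X-D/def2-TZVP//B3LYP-D3(BJ)/def2-SVP in the gas phase.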